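The forecaster thought at once of the two ends that should meet. I write the step down as drawn: `C[CH:3]=[N+:5]=[N-:7].CCS[CH:1]=[CH2:9]>>CCS[C@@H:1]1[C@@H:3](C)[N:5]=[N:7][CH2:9]1`.

The step drawn here, read from left to right, is a 1,3-dipolar cycloaddition of a diazo compound to an alkene.

Partner A is `C[CH:3]=[N+:5]=[N-:7]`, which bears C3, N5 and N7, and partner B is `[CH2:9]=[CH:1]SCC`, which bears C1 and C9.

I read the drawing slowly. N5 carries the formal positive charge and N7 the formal negative charge. C3 bears one hydrogen and a methyl group. C9 is a bare methylene end. Sulfur links C1 to an ethyl group. C3 bonds to C1 and N7 bonds to C9, so two new bonds form and a ring of five atoms closes. That ring holds C1, C3, N5, N7 and C9. C3-N5 drops to a single bond. C1-C9 drops to a single bond. N5 and N7 stay joined in the ring. Each substituent stays on its carbon.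

I follow the forecaster now. The forecaster judged both partners to be electron-rich. It reasoned that the orbital match would be moderate. The forecaster expected the cost of bringing two molecules together to add to the free energy barrier.

Then the bonds. The forecaster expected the sulfur group to polarise the alkene toward C9. It reasoned that C9 would be the nucleophilic end and N7 the electrophilic end. N7-C9 should be the more advanced bond, since those atoms would have the strongest donor-acceptor match. The sulfur group should make C1 less ready to bond. The methyl group on C3 should add further resistance at that end. So the forecaster expected N7-C9 to be noticeably shorter than C3-C1. The forecaster expected an early transition state with long partial bonds.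

I turn to the calculation and commit to one question at a time. The forming bonds come before anything else.

The optimised saddle point has a C3-C1 distance of 2.23 Å at the transition state. The forecast of 2.40 Å for C3-C1 was 0.17 Å too long. The other forming bond comes with an N7-C9 distance of 2.27 Å. The forecast of 2.10 Å for N7-C9 was 0.17 Å too short.

I want a scale for those distances. The closed ring has a C3-C1 distance of 1.54 Å at the product end of the path and an N7-C9 distance of 1.49 Å.

What shape has the path? The path runs in one stage.

Now I need energies, and a stated convention for them. Unless something else is named, barriers are counted from the separated molecules and given in free energy (low modes after Grimme, 1 M), in the gas phase, at ωB97M-V/def2-TZVP//B3LYP-D3(BJ)/def2-SVP.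

Bending each partner costs energy. I take that cost next. The electronic distortion energy of partner B at B3LYP-D3(BJ)/def2-SVP in the gas phase, 9.2 kcal/mol, is smaller than that of partner A, 17.7 kcal/mol. Their contact at the saddle point brings an electronic interaction energy of -16.6 kcal/mol between the two distorted partners at the transition state at B3LYP-D3(BJ)/def2-SVP in the gas phase.

Which orbitals face each other? Two pairings are open. The gap from the HOMO of partner B to the LUMO of partner A at B3LYP-D3(BJ)/def2-SVP, 4.6 eV, is smaller than the gap from the HOMO of partner A to the LUMO of partner B at B3LYP-D3(BJ)/def2-SVP, 5.8 eV.

I ask how the electronic climb comes out. The calculation puts it as a 10.2 kcal/mol barrier at B3LYP-D3(BJ)/def2-SVP in the gas phase, in electronic energy, above the separated molecules.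

Where does the path end? The drawn step carries a -23.0 kcal/mol reaction energy at ωB97M-V/def2-TZVP//B3LYP-D3(BJ)/def2-SVP in the gas phase, in free energy (low modes after Grimme, 1 M), between the separate, relaxed molecules of the two sides.

Now the climb in free energy, one method after another. On the geometries optimised at B3LYP-D3(BJ)/def2-SVP, the saddle point's and those of the minima on both sides, the barrier in free energy (low modes after Grimme, 1 M) above the separated molecules in the gas phase comes to 23.3 kcal/mol at B3LYP-D3(BJ)/def2-SVP, 25.0 kcal/mol at M06-2X/6-311+G(d,p), 24.0 kcal/mol at PBE0-D3(BJ)/def2-TZVP, 26.4 kcal/mol at ωB97X-D/6-311+G(d,p) and 26.1 kcal/mol at ωB97M-V/def2-TZVP. The blind forecast of 27.0 kcal/mol for the barrier in free energy (low modes after Grimme, 1 M) above the separated molecules at ωB97M-V/def2-TZVP//B3LYP-D3(BJ)/def2-SVP in the gas phase was 0.9 kcal/mol too high, which counts as a hit.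

One question remains: where on the path does the saddle point stand? By bond order is meant the Wiberg bond order in the IAO basis, by charge the IAO charge, at B3LYP-D3(BJ)/def2-SVP.

I take the forming bonds again. The saddle point shows C3-C1 with a bond order of 0.35 at the transition state and N7-C9 with a bond order of 0.31. The bonds present from the start show C3-N5 with a bond order of 1.29, C1-C9 with a bond order of 1.60 and N5-N7 with a bond order of 2.27.

Now I turn those orders into progress. C3-C1 has made 35% of its change in bond order, and N7-C9 has made 32% of its change in bond order. At the transition state, C3-C1 and N7-C9 are about equally far along. The pair shares a synchronicity of 0.94 at the transition state. The two forming bonds have made 33% of their change in bond order on average at the transition state. The blind forecast that the transition state would be early holds: the transition state is early.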